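The forecaster had before it the two drawn structures, the list of bonds that change, and the method and medium of the calculation; it had no energy, no length and no bond order. The reactant is `C=C/[C:8](C)=[N:9]\[CH:4](N)[OH:7]` and the product is `C=C[C:8](C)(/[N:9]=[CH:4]/N)[OH:7]`. In the reactant C8 bears a vinyl group and a methyl group and is doubly bonded to N9, and N9 is singly bonded to C4, which bears an amino group, a hydrogen and the hydroxyl oxygen O7. In the product O7 sits on C8, and the double bond to N9 lies on the side of C4. The hydroxyl group therefore moves from one carbon to the other across the nitrogen: C4-O7 breaks and C8-O7 forms, C8-N9 drops to a single bond, and C4-N9 rises to a double bond. The reacting atoms C8, N9, C4 and O7 form a ring of four atoms at the transition state.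

The forecaster reasoned that a ring this tight, with oxygen bridging both carbons at once, would give poor overlap. It reasoned further that nothing in the gas phase could carry the hydroxyl group across or otherwise ease the shift, so the barrier should be high. For the position of the saddle point, the forecaster argued that the substituent effects would roughly cancel. It thought that C8 would give up its conjugation with the vinyl group, while the new double bond at C4 should be stabilised by conjugation with the amino group. On this balance the step was expected to be close to thermoneutral, and the transition state was expected to be central. The forecaster pictured the amino group pushing electron density toward the departing oxygen, which should give the saddle point a partly charge-separated character and stretched partial bonds. The forming bond was expected to be slightly the shorter of the two, since the forecaster judged the imine carbon to be the more electron-poor one.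

The geometry of the saddle point comes before its energy. The ring of four atoms is found as a true saddle point with a single imaginary frequency of 485i cm-1. In that motion C8-O7 makes up 49% of the stretching of the two forming and breaking bonds in the imaginary mode, and C4-O7 makes up 51% of the stretching of the two forming and breaking bonds in the imaginary mode. The new bond starts from an open distance and ends as C8-O7 at 1.44 Å at the product end of the path. The optimised saddle point has C8-O7 at 2.11 Å at the transition state. On this distance, the forecast of 1.95 Å for C8-O7 is 0.16 Å shorter than the calculated value. The bond that is given up begins as C4-O7 at 1.43 Å at the reactant end of the path. In the optimised ring stands C4-O7 at 2.06 Å at the transition state. The forecast of 2.00 Å for C4-O7 is 0.06 Å shorter than the calculated value and counts as a hit.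

How far each bond has come is a matter of bond orders, and charges are IAO charges and bond orders are Wiberg bond orders in the IAO basis, at B3LYP-D3(BJ)/def2-SVP. The two bonds to oxygen show a bond order of 0.30 for C8-O7 at the transition state and a bond order of 0.34 for C4-O7. The bonds to nitrogen show a bond order of 1.46 for C8-N9 and a bond order of 1.27 for C4-N9. Counted as progress, C8-O7 has covered 32% of the way to its product bond order, and C4-O7 has covered 64% of the way to its product bond order. For the pair, the two forming and breaking bonds have made 48% of their change in bond order on average. As to where the saddle point lies on the path, the blind forecast that the transition state would be central holds: the transition state is central.

The oxygen carries -0.56 e on O7 at the reactant end of the path and -0.74 e on O7 at the transition state.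

There remains the height of the climb. For the energies, what follows is electronic energy at ωB97M-V/def2-TZVP on geometries from B3LYP-D3(BJ)/def2-SVP in the gas phase wherever nothing else is named, with each barrier counted from the minimum at the reactant end of the path. The two minima are separated by a reaction energy of -6.9 kcal/mol in electronic energy between the minima at the two ends of the path at ωB97M-V/def2-TZVP//B3LYP-D3(BJ)/def2-SVP in the gas phase. At this level the step is more downhill than the nearly thermoneutral one that the forecaster expected. The shift of the hydroxyl group has a 48.0 kcal/mol barrier in electronic energy above the minimum at the reactant end of the path at ωB97M-V/def2-TZVP//B3LYP-D3(BJ)/def2-SVP in the gas phase. Against this number, the blind forecast of 39.0 kcal/mol for the barrier in electronic energy above the minimum at the reactant end of the path at ωB97M-V/def2-TZVP//B3LYP-D3(BJ)/def2-SVP in the gas phase lies 9.0 kcal/mol under the calculated value.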